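`C=[CH:4][NH:2][CH:3](C)[NH:1]N`

Four atoms make up the ring at the saddle point of this step: N1, C3, N2 and C4. The reaction as drawn is `C=[CH:4][NH:2][CH:3](C)[NH:1]N>>[H]/[N:2]=[CH:3]\C.C=[CH:4][NH:1]N`. The bonds that change in this step: a carbon-nitrogen bond forms, two carbon-nitrogen bonds break and a carbon-nitrogen single bond becomes a double bond; the members of its class, steps that start from one molecule, drawn from a public data set and recomputed here, share this pattern. The sorting looks at the changing bonds and at which of them share an atom, at nothing beyond in the molecule; the members hold up to 10 non-hydrogen atoms.

The starting molecule is an open chain. C3 carries one hydrogen, a methyl group and two nitrogens, N1 and N2. N2 bears one hydrogen and links C3 to C4, the vinyl carbon that bears one hydrogen; the other vinyl carbon is a methylene end. N1 bears one hydrogen and is bonded to a terminal amino nitrogen, the one nitrogen that carries no label. The vinyl group passes from N2 to N1: N1-C4 forms and N2-C4 breaks. C3-N1 breaks and C3-N2 rises to a double bond, and the one molecule comes apart into two. The new double bond gives the imine `[H]/[N:2]=[CH:3]\C`, in which C3 bears the methyl group and one hydrogen and N2 bears one hydrogen. The new bond N1-C4 gives the vinyl hydrazine `C=[CH:4][NH:1]N`, in which N1 bears the vinyl group, one hydrogen and the amino nitrogen.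

The two barriers told here count from the minimum at the reactant end of the path; in this class one molecule passes through the saddle point; all at B3LYP-D3(BJ)/def2-SVP in the gas phase, the geometries and harmonic frequencies too. The energy that vibrations keep at absolute zero, the zero-point energy, differs between starting point and saddle point: that difference is added to the electronic barrier. This step's barrier: 72.2 kcal/mol in electronic energy, 70.9 kcal/mol with zero-point energy; the correction is -1.3 kcal/mol. -2.5 kcal/mol is the median correction over 156 of the class's steps, and -3.6 kcal/mol to -1.6 kcal/mol holds four in five of them; the step told here lies over that range. For a further step of the class: its electronic barrier less 2.5 kcal/mol, margin 1.1 kcal/mol: enough in at least four of five counted steps. 72.2 kcal/mol less 2.5 kcal/mol leaves 69.7 kcal/mol; computed: 70.9 kcal/mol; the gap, 1.2 kcal/mol, lies outside the margin.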